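`CC(C)[S:1][O:3][CH2:6][C:2]#[C:7]C1CCC1`

C7-S1 and C6-O3 are the two bonds to look for in `CC(C)[S:1][O:3][CH2:6][C:2]#[C:7]C1CCC1>>CC(C)[S@:1](=[O:3])[C:7](C1CCC1)=[C:2]=[CH2:6]`. The step drawn here, read from left to right, is a [2,3]-sigmatropic rearrangement of a propargylic sulfenate to an allenyl sulfoxide. On the left stands the sulfenate `CC(C)[S:1][O:3][CH2:6][C:2]#[C:7]C1CCC1`. S1 carries an isopropyl group and is singly bonded to O3. O3 is bonded to the methylene carbon C6, and C6 is bonded to the alkyne carbon C2. C2 is triple-bonded to C7, and C7 carries the cyclobutyl group. On the right stands the allenyl sulfoxide `[CH2:6]=[C:2]=[C:7](C1CCC1)[S@@:1](=[O:3])C(C)C`. C7-S1 is the new bond there, and C6-O3 is gone. C7-C2 drops from a triple to a double bond. C2-C6 rises to a double bond, which leaves C2 as the middle carbon of the allene and C6 as its methylene end. O3-S1 rises to a double bond. C7 now carries S1 and the cyclobutyl group, and S1 carries O3, C7 and the isopropyl group. The product is drawn with one configuration at S1, while the sulfur of the reactant is drawn with none. The geometries come from B3LYP-D3(BJ)/def2-SVP and stay the same at both levels; the comparison is of electronic energies in the gas phase; by reaction energy is meant the difference between the reactant and the product, each at its lowest located minimum. For this step the calculation gives a reaction energy of 0.8 kcal/mol at M06-2X/def2-TZVP and of -2.1 kcal/mol at ωB97M-V/def2-TZVP; the shift is -2.9 kcal/mol; the two levels give the reaction energy opposite signs. Within the class, over 138 counted steps, the median shift is -2.6 kcal/mol, with eight of ten between -3.4 kcal/mol and -1.9 kcal/mol; this step is not among those counted; it lies inside that span. For a further step in this class, the estimate of the reaction energy at ωB97M-V/def2-TZVP is the value at M06-2X/def2-TZVP less 2.6 kcal/mol; 0.8 kcal/mol is the margin, as far as that span reaches from the median; the margin tells how well the one level can stand in for the other in this class, not how accurate either is. Applied to this step, the rule turns 0.8 kcal/mol into -1.8 kcal/mol (less 2.6 kcal/mol); at ωB97M-V/def2-TZVP the calculation gives -2.1 kcal/mol, a gap of 0.3 kcal/mol, inside the margin; without the median shift the two values lie 2.9 kcal/mol apart.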